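Here is the drawing: `[C@@H](C1=CC(Nc2c1cc(cc2)-c1ccccc1OC)(C)C)(C[CH:9]=[CH2:3])OCC=C.Fc1ccc([C:7]#[N+:1][O-:5])cc1>>C(CO[C@@H](C[C@H:9]1[O:5][N:1]=[C:7](c2ccc(cc2)F)[CH2:3]1)C1=CC(C)(C)Nc2c1cc(cc2)-c1c(cccc1)OC)=C`. This is a cycloaddition of a nitrile oxide to a terminal alkene. The side chain of the substrate carries a terminal alkene, C9-C3, with C3 as the methylene carbon and C9 bonded to the rest of the chain. In the fluorophenyl nitrile oxide, C7 bears the fluorophenyl ring and is triple-bonded to N1, which bears a positive charge and is bonded to O5, which bears the negative charge. Bonds C3-C7 and C9-O5 form. C9-C3 turns into a single bond, and C7-N1 is a double bond in the product. The product holds a new five-membered ring. The rest of the substrate, with its allyl ether, its ring nitrogen and its methoxyphenyl group, appears unchanged.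

The forecaster was given the drawings, the bonds that change, the method and what was asked, but no number. The forecaster judged that the para-fluorine would change the dipole very little. It reasoned that the alkyl group on the alkene would give only mild activation. The forecaster thought that the nitrile oxide would have to bend from nearly linear, and that this would be much of the intrinsic cost. It reasoned that contacts between the substrate and the fluorophenyl ring would be partly lost at the saddle point, and that this would add to the barrier.

For the two new bonds, the forecaster expected C3-C7 to run ahead because the large orbital coefficients on C7 and C3 should overlap well. The forecaster reasoned that C9-O5 would be the longer of the two at the saddle point, with oxygen as the harder end of the dipole and the substituent on C9 working against it.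

Now the calculation. A neural network potential named OrbMol v2 yielded coordinates and energies. The potential was built to copy ωB97M-V with def2-TZVPD. Geometries and energies both include a correction from a small network taught on like steps at the potential's target DFT level. For the energies, gas-phase electronic energy is meant, counted from the complex of both partners. The climb comes out as a barrier of 20.1 kcal/mol. The blind guess of 14.0 kcal/mol for the barrier lies 6.1 kcal/mol under the calculated value. Across the whole step the calculation gives a reaction energy that comes to -45.4 kcal/mol, from start to end of the path. Only one starting conformer and arrangement of the partners was followed.

Next come the bonds themselves. Here, Wiberg bond orders and charges come from GFN2-xTB. Among the bonds of the two partners, the computation gives C9-C3 with a bond order of 1.69 in the transition state, C7-N1 with a bond order of 2.04 and N1-O5 with a bond order of 1.38. The new bonds appear as C3-C7 with a bond order of 0.27 and C9-O5 with a bond order of 0.17.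

That leaves the distances. The carbon-carbon bond comes out as C3-C7 at 1.50 Å at the path's product end and C3-C7 at 2.17 Å at the transition state. The forecast of 2.24 Å for C3-C7 is 0.07 Å longer than the calculated value. The carbon-oxygen bond comes out as C9-O5 at 1.45 Å at the product end of the path and C9-O5 at 2.33 Å in the transition structure. The forecast of 2.42 Å for C9-O5 is 0.09 Å longer than the calculated value.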